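Reading the groups off `CC(=O)[N-:5]/[N+:8](C)=[N:1]/C.COC(=O)C[C:9]#[CH:6]>>COC(=O)C[C:9]1=[CH:6][N:5](C(C)=O)[N:8](C)[N:1]1C`: N5 carries an acetyl group, N1 a methyl group, and the middle nitrogen N8 a second methyl group. On the alkyne, C6 is the terminal carbon with its hydrogen, and C9 carries the methylene that leads to the methyl ester.

The step drawn here, read from left to right, is a 1,3-dipolar cycloaddition of an azimine to an alkyne.

Two bonds form, N1-C9 and N5-C6, while N1-N8 drops to a single bond and C6-C9 drops from a triple to a double bond. The product holds a five-membered ring.

How high should the barrier be from the structures alone? The forecaster reasoned that the alkyne would behave as a nearly unactivated partner, with the ester held off by the methylene. The forecaster thought the acetyl group would lower the highest occupied orbital of the dipole and push the barrier up. It expected the weak nitrogen-nitrogen bonding of the azimine to keep the activation in check.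

For the energy of the whole step, the forecaster reasoned that trading the alkyne pi bond and the delocalised pi system of the dipole for two nitrogen-carbon sigma bonds would release energy. It also expected the repelling lone pairs of three adjacent nitrogens to temper that gain.

Now the numbers. Barriers are counted from the separated molecules; unless something else is named they are given in electronic energy, in the gas phase, at ωB97M-V/def2-TZVP//B3LYP-D3(BJ)/def2-SVP.

The calculation arrives at a barrier of 12.4 kcal/mol in electronic energy above the separated molecules at ωB97M-V/def2-TZVP//B3LYP-D3(BJ)/def2-SVP in the gas phase.

The blind forecast of 13.0 kcal/mol for the barrier in electronic energy above the separated molecules at ωB97M-V/def2-TZVP//B3LYP-D3(BJ)/def2-SVP in the gas phase lies 0.6 kcal/mol over the calculated value and counts as a hit.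

Next, the same saddle point under other levels: keeping the structures of the saddle point and of the minima on both sides as B3LYP-D3(BJ)/def2-SVP gave them, the barrier in electronic energy above the separated molecules in the gas phase is 4.9 kcal/mol at B3LYP-D3(BJ)/def2-SVP, 11.1 kcal/mol at B3LYP-D3(BJ)/def2-TZVP, 4.1 kcal/mol at PBE0-D3(BJ)/def2-SVP, 8.1 kcal/mol at ωB97X-D/def2-SVP and 12.4 kcal/mol at ωB97M-V/def2-TZVP.

Taking the shifts one at a time, set against B3LYP-D3(BJ)/def2-SVP, B3LYP-D3(BJ)/def2-TZVP//B3LYP-D3(BJ)/def2-SVP raises the barrier, counted from the separated molecules, by 6.2 kcal/mol, both in electronic energy in the gas phase.

Next, set against B3LYP-D3(BJ)/def2-SVP, PBE0-D3(BJ)/def2-SVP//B3LYP-D3(BJ)/def2-SVP moves the barrier, counted from the separated molecules, by 0.8 kcal/mol, which counts as about the same, both in electronic energy in the gas phase.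

And for the third comparison, set against B3LYP-D3(BJ)/def2-SVP, ωB97X-D/def2-SVP//B3LYP-D3(BJ)/def2-SVP raises the barrier, counted from the separated molecules, by 3.2 kcal/mol, both in electronic energy in the gas phase.

Continuum models come last, one shift each. Going from the gas phase to a conductor-like polarizable continuum model of acetonitrile at B3LYP-D3(BJ)/def2-SVP, in electronic energy, raises the barrier, counted from the separated molecules, by 5.6 kcal/mol.

Alongside that, going from the gas phase to the SMD (solvation model based on density) continuum model of acetonitrile at B3LYP-D3(BJ)/def2-SVP, in electronic energy, raises the barrier, counted from the separated molecules, by 5.0 kcal/mol.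

The other solvent comes next: going from the gas phase to a conductor-like polarizable continuum model of toluene at B3LYP-D3(BJ)/def2-SVP, in electronic energy, raises the barrier, counted from the separated molecules, by 3.1 kcal/mol.

Its second model completes the set: going from the gas phase to the SMD (solvation model based on density) continuum model of toluene at B3LYP-D3(BJ)/def2-SVP, in electronic energy, raises the barrier, counted from the separated molecules, by 2.3 kcal/mol.

Where does the step lead? The path ends with a -47.8 kcal/mol reaction energy in electronic energy between the minima at the two ends of the path at ωB97M-V/def2-TZVP//B3LYP-D3(BJ)/def2-SVP in the gas phase.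

The geometry's own level has a -47.8 kcal/mol reaction energy in electronic energy between the minima at the two ends of the path at B3LYP-D3(BJ)/def2-SVP in the gas phase.

The step also carries a -66.5 kcal/mol reaction energy in electronic energy between the separate, relaxed molecules of the two sides at ωB97M-V/def2-TZVP//B3LYP-D3(BJ)/def2-SVP in the gas phase.

The blind forecast of -38.0 kcal/mol for the reaction energy in electronic energy between the separate, relaxed molecules of the two sides at ωB97M-V/def2-TZVP//B3LYP-D3(BJ)/def2-SVP in the gas phase lies 28.5 kcal/mol over the calculated value.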